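Here is the step, and you start with the groups on and beside its reacting atoms: `C[C:5]1=[C:9](C#N)[C@@H:3]2[C:1](Cl)=[CH:11][C@H:2]1[CH2:10][CH2:8]2>>C[c:5]1[cH:2][cH:11][c:1](Cl)[cH:3][c:9]1C#N.[CH2:8]=[CH2:10]`. As drawn, from left to right, this step is a retro-Diels-Alder loss of an alkene from a bicyclooctadiene to an arene.

What sits on the reacting atoms? C2 and C3 are the two bridgeheads of the reactant, each carrying one hydrogen, and C8 and C10 are the methylene carbons of its saturated bridge. And next door? C3 has C1, which bears the chlorine, and C9, which bears the cyano group; C2 has C11, which bears a hydrogen, and C5, which bears the methyl group. The other two bridges are the drawn double bonds C1-C11 and C5-C9. On the product side you have two molecules. One is a benzene ring with its methyl group on C5, its cyano group on the neighbouring C9, and its chlorine on C1. The other is ethene, made of C8 and C10. Which bonds are gone? C2-C10 and C3-C8 break. Which are new? No pair of atoms that stood apart in the reactant is bonded in the products: C8-C10 rises to a double bond, and C2 and C3 are now ring carbons of the arene.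

A reaction energy is the difference between the separate, relaxed molecules of the two sides; all energies are electronic energies in the gas phase; the geometries come from B3LYP-D3(BJ)/def2-SVP and stay the same at both levels. This step's reaction energy reads 3.8 kcal/mol at B3LYP-D3(BJ)/def2-SVP and -2.4 kcal/mol at B3LYP-D3(BJ)/def2-TZVP: a shift of -6.2 kcal/mol; so the reaction energy changes sign with the level. Among the 174 steps counted for this class, the shift has a median of -6.1 kcal/mol, eight of ten from -6.5 kcal/mol to -5.8 kcal/mol; this step is among those counted and lies inside that span. On a further step of the class, take 6.1 kcal/mol off its reaction energy at B3LYP-D3(BJ)/def2-SVP to estimate the one at B3LYP-D3(BJ)/def2-TZVP, allowing 0.4 kcal/mol (how far that span reaches from its median); the margin is on the shift between the two levels alone, not on how accurate either level is. On this step: 3.8 kcal/mol less 6.1 kcal/mol gives -2.3 kcal/mol; at B3LYP-D3(BJ)/def2-TZVP the calculation gives -2.4 kcal/mol; the difference, 0.1 kcal/mol, is inside the margin; without the median shift the two values lie 6.2 kcal/mol apart. On the same geometries the more reliable ωB97M-V/def2-TZVP gives this step a reaction energy of +6.6 kcal/mol. In electronic energy the step is therefore uphill, not downhill.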